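Bonds to account for in `Fc1ccc([C:3]#[N+:6][CH2-:1])cc1.COB(OC)[C:2]#[CH:5]>>COB(OC)[C:2]1=[CH:5][CH2:1][N:6]=[C:3]1c1ccc(F)cc1`: C3-C2 and C1-C5 are the new ones, and no link between two atoms on the left is missing on the right.

As drawn, from left to right, this step is a 1,3-dipolar cycloaddition of a nitrile ylide to an alkyne.

Left side, molecule one: `[CH2-:1][N+:6]#[C:3]c1ccc(F)cc1`, the ylide. Its reacting ends are C1, a methylene carbon with a formal negative charge, and C3, the carbon that carries the para-fluorophenyl ring. N6, drawn between them, has the formal positive charge.

Molecule two: `[CH:5]#[C:2]B(OC)OC`, a terminal alkyne. C2 carries the dimethoxyboryl group through a carbon-boron bond, and C5 carries one hydrogen.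

Right side: `COB(OC)[C:2]1=[CH:5][CH2:1][N:6]=[C:3]1c1ccc(F)cc1`, a single neutral molecule with a five-membered ring. The ring runs through C1, N6, C3, C2 and C5. Nothing is split off: all atoms of both molecules appear in the product.

C3-C2 joins the carbon bearing the aryl ring to the carbon bearing boron, which puts those two substituents on neighbouring ring atoms. C1-C5 joins the methylene carbon to the carbon bearing hydrogen. Counting neighbours, each of C2, C3 and C5 has two on the left and three on the right, and C1 has three on the left and four on the right.

C2-C5 is a triple bond on the left and a double bond on the right. The ylide's carbon-nitrogen triple bond is a double bond on the right as well. The formal charges at C1 and N6 are gone in the product.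

Throughout this class two molecules become one; the level is B3LYP-D3(BJ)/def2-SVP in the gas phase, for geometries and harmonic frequencies too; both reaction energies are differences between the separate, relaxed molecules of the two sides, product side less reactant side.

The correction of this step is +5.3 kcal/mol: its reaction energy is -88.0 kcal/mol in electronic energy and -82.7 kcal/mol with zero-point energy.

Every vibration keeps some energy even at absolute zero, its zero-point energy; two molecules end as one, so free motion has turned into further vibrations, and the product side holds more zero-point energy.

Class aside, over 22,029 computed steps in which two molecules become one, none larger than 28 non-hydrogen atoms, the corrections have their median at +4.5 kcal/mol; +3.4 kcal/mol to +5.6 kcal/mol holds four in five; for a step whose class is not counted, that gives: electronic reaction energy plus 4.5 kcal/mol, margin 1.1 kcal/mol. That margin comes from the classes counted, most of them cycloadditions, and holds less often outside them.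

The 296 steps counted for this class have their median correction at +5.7 kcal/mol, and four in five of the corrections lie between +5.4 kcal/mol and +6.4 kcal/mol; the step told here stands under that range.

To estimate the reaction energy with zero-point energy of a further step of this class, add 5.7 kcal/mol to its electronic reaction energy and allow 0.7 kcal/mol, that range's farthest reach from its median; a margin here is on the correction alone, not on the reaction energy's own accuracy.

Worked on this step, the rule by the count of molecules gives -83.5 kcal/mol; computed: -82.7 kcal/mol; 0.8 kcal/mol apart, inside the count's margin of 1.1 kcal/mol.

The class's rule on this step: -88.0 kcal/mol plus 5.7 kcal/mol gives -82.3 kcal/mol, 0.4 kcal/mol from the computed -82.7 kcal/mol, inside the class's margin of 0.7 kcal/mol; of the two the class's rule lands nearer; since the class's margin is the longer side of the class's range, a step beyond the end nearer the median can still lie inside that margin.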